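Start with what you can read off the drawing, the groups that sit on and next to the reacting atoms, here in the labelled reaction `[CH:1]1=[CH:5][CH2:2][N:8]=[N:7][CH2:4]1>>[CH:1]([CH:5]=[CH2:2])=[CH2:4].[N:8]#[N:7]`. The step drawn here, read from left to right, is a retro-Diels-Alder loss of dinitrogen from a 3,6-dihydropyridazine to a diene. What do you have on the left? One molecule, `[CH:1]1=[CH:5][CH2:2][N:8]=[N:7][CH2:4]1`, a six-membered ring of four carbons and two nitrogens. Walk round it and you meet C1, C5, C2, N8, N7, C4, and then C1 again. Read from N7 or from N8, the ring has the same sequence of atoms. What sits on the nitrogens? N7 and N8 are joined to each other by a double bond, and each carries one ring carbon and nothing else: N8 is bonded to C2, N7 to C4. Those two carbons are methylene groups, each bearing two hydrogens. Next to them stand C5 and C1, each bearing one hydrogen and joined to each other by the ring's carbon-carbon double bond. The ring carries no substituent at any position. Which bonds have to change? Two bonds break, C2-N8 and C4-N7, and the ring opens as the pair of nitrogens leaves it. No hydrogen changes its carbon, and no pair of atoms apart on the left is bonded on the right. What is new on the right? There are now two molecules. In dinitrogen, `[N:8]#[N:7]`, N7-N8 rises to a triple bond, and each nitrogen bears only its partner. In the diene `[CH2:4]=[CH:1][CH:5]=[CH2:2]`, an open chain of C4, C1, C5 and C2, C1-C4 rises to a double bond, C2-C5 rises to a double bond, and C5-C1 drops to a single bond. B3LYP-D3(BJ)/def2-SVP, gas phase, for energies, geometries and harmonic frequencies alike; in this class one molecule passes through the saddle point, and both barriers count from the reactant at its lowest located minimum. Vibrations keep half a quantum each even at absolute zero: the zero-point energy; its change on the way to the saddle point goes into the barrier. 9.3 kcal/mol in electronic energy, 7.6 kcal/mol with zero-point energy: a correction of -1.7 kcal/mol. In the 337 reactions counted for this class the median correction is -1.8 kcal/mol, four in five from -2.0 kcal/mol to -1.6 kcal/mol. What to try on a further reaction of the class: take off 1.8 kcal/mol, allow a margin of 0.2 kcal/mol; at least four cases in five stayed inside that. Here: 9.3 kcal/mol less 1.8 kcal/mol leaves 7.5 kcal/mol, against 7.6 kcal/mol computed: 0.1 kcal/mol apart, inside the margin.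

How often such an estimate holds was counted on some computed cases of the class; for further cases it may hold less often.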